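`C[N:7]1[C:4](=[O:5])[C:2](=[O:9])[CH:10]=[C:3]1c1cccc([N+](=O)[O-])c1`

Notes on this step, starting from the drawing. The ring has five atoms. N7 carries a methyl group, C4 carries O5 as a carbonyl, and its neighbour C2 carries O9 as a second carbonyl. C3 carries a nitrophenyl group and is double-bonded to C10.

The step as drawn: `C[N:7]1[C:4](=[O:5])[C:2](=[O:9])[CH:10]=[C:3]1c1cccc([N+](=O)[O-])c1>>C/[N:7]=[C:3](\c1cccc([N+](=O)[O-])c1)[CH:10]=[C:2]=[O:9].[C-:4]#[O+:5]`

The step drawn here, read from left to right, is a loss of carbon monoxide from a pyrrole-2,3-dione to an imidoylketene.

Reading the two sides, N7-C4 and C4-C2 break, so C4 leaves with O5 as carbon monoxide. C4-O5 rises to a triple bond, N7-C3 rises to a double bond, C10-C3 drops to a single bond and C2-C10 rises to a double bond, which leaves C2 and O9 as the ketene end.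

Now the forecast from the structures alone. The forecaster reasoned that both ring bonds to C4 would break at once. The forecaster reasoned that amide-type sharing of the nitrogen lone pair would stiffen N7-C4. That should raise the barrier. The forecaster reasoned that the two neighbouring carbonyls would repel each other and leave a weak C4-C2 bond, and it judged that feature to keep the barrier reachable. For the whole step, the forecaster reasoned that a ketone carbonyl and two ring bonds would be traded for the carbon monoxide triple bond plus a ketene and an imine. It thought those products would be less stable than the bonds lost, and it expected an uphill reaction in electronic energy.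

Time for numbers. Barriers are counted from the reactant at its lowest located minimum; unless something else is named they are given in electronic energy, in the gas phase, at ωB97M-V/def2-TZVP//B3LYP-D3(BJ)/def2-SVP. For this saddle point the calculation arrives at a barrier in electronic energy above the reactant at its lowest located minimum at ωB97M-V/def2-TZVP//B3LYP-D3(BJ)/def2-SVP in the gas phase that comes to 42.7 kcal/mol. The blind forecast of 37.0 kcal/mol for the barrier in electronic energy above the reactant at its lowest located minimum at ωB97M-V/def2-TZVP//B3LYP-D3(BJ)/def2-SVP in the gas phase lies 5.7 kcal/mol under the calculated value.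

The path itself offers a second starting point, with a barrier in electronic energy above the minimum at the reactant end of the path at ωB97M-V/def2-TZVP//B3LYP-D3(BJ)/def2-SVP in the gas phase that comes to 42.7 kcal/mol.

Keep the geometries and swap the level: the barrier in electronic energy above the reactant at its lowest located minimum in the gas phase, always with the saddle point and the minima on both sides as optimised at B3LYP-D3(BJ)/def2-SVP, comes to 44.7 kcal/mol at B3LYP-D3(BJ)/def2-SVP, 42.6 kcal/mol at M06-2X/def2-TZVP, 45.6 kcal/mol at ωB97X-D/def2-TZVP and 42.7 kcal/mol at ωB97M-V/def2-TZVP. The geometry's own level is the reference for the next two comparisons. Set against B3LYP-D3(BJ)/def2-SVP, M06-2X/def2-TZVP//B3LYP-D3(BJ)/def2-SVP lowers the barrier, counted from the reactant at its lowest located minimum, by 2.1 kcal/mol, both in electronic energy in the gas phase. Set against B3LYP-D3(BJ)/def2-SVP, ωB97X-D/def2-TZVP//B3LYP-D3(BJ)/def2-SVP moves the barrier, counted from the reactant at its lowest located minimum, by 1.0 kcal/mol, which counts as about the same, both in electronic energy in the gas phase.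

Last, where the step leads. The two ends show a reaction energy in electronic energy between the minima at the two ends of the path at ωB97M-V/def2-TZVP//B3LYP-D3(BJ)/def2-SVP in the gas phase that comes to 28.0 kcal/mol. The geometry's level gives a reaction energy in electronic energy between the minima at the two ends of the path at B3LYP-D3(BJ)/def2-SVP in the gas phase that comes to 37.1 kcal/mol. The separated products come with a reaction energy in electronic energy between the separate, relaxed molecules of the two sides at ωB97M-V/def2-TZVP//B3LYP-D3(BJ)/def2-SVP in the gas phase that comes to 29.9 kcal/mol. The blind forecast of 15.0 kcal/mol for the reaction energy in electronic energy between the separate, relaxed molecules of the two sides at ωB97M-V/def2-TZVP//B3LYP-D3(BJ)/def2-SVP in the gas phase lies 14.9 kcal/mol under the calculated value.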